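`C[C:1](=[S:7])[O:6][c:4]1cccc(-c2ccccc2F)c1`

Take C4-S7, the bond that has to be made, and C4-O6, the bond that has to be broken, and find both in this reaction: `C[C:1](=[S:7])[O:6][c:4]1cccc(-c2ccccc2F)c1>>C[C:1]([S:7][c:4]1cccc(-c2ccccc2F)c1)=[O:6]`. The step drawn here, read from left to right, is a 1,3 shift of an aryl group from oxygen to sulfur in O-aryl thiono compounds. What is the reactant? Start at C1: you see a carbon that bears a methyl group, a double bond to S7 and a single bond to O6. S7 is bonded to C1 alone, and you will notice that it has no bond to the ring yet. Where does O6 lead? It links C1 to C4, a carbon of a benzene ring. What sits next to C4? Beside O6, this carbon has two ring neighbours, and each of them bears a hydrogen. Go round that ring and you meet one other substituent, in the meta position to C4: a second benzene ring, attached through a single carbon-carbon bond. That second ring carries a fluorine atom ortho to the link between the two rings. And what is new in the product? C4 now bears S7, which bridges the ring and C1. O6 is bonded to C1 alone: O6-C1 rises to a double bond, and C1-S7 drops to a single bond. Both barriers are electronic energies in the gas phase, counted from the reactant at its lowest located minimum, on geometries from B3LYP-D3(BJ)/def2-SVP. At B3LYP/def2-SVP this step's barrier is 42.6 kcal/mol, at B3LYP-D3(BJ)/def2-SVP 42.4 kcal/mol: a move by -0.2 kcal/mol. In its class 253 steps are computed alike, median move -0.2 kcal/mol; eight of ten are found in the span from -0.5 kcal/mol to +0.3 kcal/mol: this step lies inside that span. At -0.2 kcal/mol the class's median move adds little, so the allowance matters most; the B3LYP-D3(BJ)/def2-SVP barrier of a next step computed alike is estimated from its B3LYP/def2-SVP barrier by adding the class's median, and 0.5 kcal/mol is the allowance: no fewer than eight of ten counted steps lay within the allowance. Before anything is added, this step's two barriers stand 0.2 kcal/mol apart; the sum with the median is 42.4 kcal/mol, 0.0 kcal/mol the distance left: within the allowance. This step belongs to the 253 steps counted.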